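`C[C:1]([C@@H]1[C@H](O)C=CO[C@H]1c1ccccc1)=[O:7].[IrH+:5]<-1<-2<-3<-4<-5(<-[cH]6[cH]5[cH]4[cH]3[cH-]62)[N:2](CC[NH2:6]1)S(=O)(C)=O`

Next to the metal we mark the hydride H5, the nitrogen N6 carrying H6, and the nitrogen N2 carrying a sulfonyl group. Beside this complex we write its partner, a methyl ketone, C1-O7, on an oxygen-containing ring that also bears a hydroxyl and a phenyl group. Here is our step on the board: `C[C:1]([C@@H]1[C@H](O)C=CO[C@H]1c1ccccc1)=[O:7].[IrH+:5]<-1<-2<-3<-4<-5(<-[cH]6[cH]5[cH]4[cH]3[cH-]62)[N:2](CC[NH2:6]1)S(=O)(C)=O>>C[C@H:1]([C@@H]1[C@H](O)C=CO[C@H]1c1ccccc1)[OH:7].[Ir+:5]<-1<-2<-3<-45([NH:6]CC[N:2]5S(=O)(=O)C)<-[cH]5[cH-]4[cH]1[cH]2[cH]53`

The step is the reduction of a carbonyl group by an iridium hydride and the amine bound beside it. At the start Ir5 holds cyclopentadienyl and a mesylated ethylenediamine. OrbMol v2 (a neural network potential) provided both geometries and energies. The charges drawn on the metal and on its ring cancel, and the complex is neutral. At the start and at the end the two drawn molecules lie together as a single complex. By the drawing, C1-H5 and O7-H6 form while Ir5-H5 and N6-H6 break.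

The forecaster had the drawing, the kind of step, the method and a note on the starting form, and no number. The forecaster reasoned that the ring and the anionic sulfonamide nitrogen N2 made iridium electron-rich and H5 strongly donating, while coordination acidified N6-H6 enough for it to hydrogen-bond to O7 ahead of the step. It pictured one concerted but uneven outer-sphere transfer, with H5 reaching C1 first and H6 lagging, perhaps crossing only after the saddle point. The mesyl group, it judged, trimmed the hydride's strength a little yet sharpened N6-H6 as a proton donor. An ordinary methyl ketone with a branched ring neighbour offered limited electrophilicity and some crowding at C1, though the hydroxyl and the ring oxygen might help through weak inductive pull or side contacts, and the forecaster settled on a modest barrier. Reducing the ketone gained energy, it argued, but turning the saturated hydride into an unsaturated amido species cost energy, and donation from N6 plus a hydrogen bond from the new alcohol repaid only part of that, leaving the step slightly uphill. It placed the saddle point early to central, with the iridium-hydrogen bond partly stretched and H5 still far from C1.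

Now we turn to the calculation, and we start the board with the bonds that break. Ir5-H5 is 1.59 Å in the first minimum and 1.84 Å in the transition state. The guess for Ir5-H5 at the saddle point, 1.73 Å, was 0.11 Å too short. In the first minimum N6-H6 is 1.02 Å, at the transition state 1.25 Å. The new bonds come next. C1-H5 is 1.27 Å in the transition structure and 1.10 Å in the second minimum. The guess for C1-H5 at the saddle, 1.58 Å, ended up 0.31 Å too long. In the second minimum O7-H6 is 0.97 Å. The saddle-point length of O7-H6 is left out, as the method fixes it less well. Where is H5 at the top of the climb? The hydride still bridges metal and carbon at the transition state, nearer to carbon, while the proton is on the move. How does H6 sit between its donor and its acceptor? At the saddle point the angle N6-H6-O7 comes to 165°. What does the carbonyl do along the way? O7-C1 is 1.21 Å in the first minimum, 1.32 Å in the transition structure and 1.41 Å in the second minimum. And how do the chelate nitrogens hold on to the metal? At the transition state Ir5-N6 comes to 2.08 Å; it is 2.14 Å in the first minimum and 1.96 Å in the second minimum. Ir5-N2 is 2.13 Å in the first minimum, 2.08 Å at the transition state and 1.98 Å in the second minimum.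

Now the energies go up on the board. OrbMol v2 approximates ωB97M-V/def2-TZVPD, and a small network trained at that level on similar steps corrected the electronic energies. The electronic energies include no zero-point energy, and a hydrogen moves in this step. Gas-phase electronic energy is meant, measured from the starting minimum. We read off a 28.0 kcal/mol barrier. Only one starting arrangement and conformer of the partners was followed. The guess of 10.0 kcal/mol for the barrier ended up 18.0 kcal/mol too low. Counted from the start, the final form is 12.6 kcal/mol higher. The final complex faces a barrier that comes to 15.4 kcal/mol for the way back. The guess for the end minus the start, 3.0 kcal/mol, lay 9.6 kcal/mol too low.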